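Step as drawn: `Fc1cccc([C@H:5]([F:3])[CH2:8][SiH3:2])c1>>Fc1cccc([CH:5]=[CH2:8])c1.[F:3][SiH3:2]`. As drawn, from left to right, this step is a four-centre beta-elimination of a 2-substituted ethylsilane. The reactant `Fc1cccc([C@H:5]([F:3])[CH2:8][SiH3:2])c1` has a two-carbon chain that joins a benzene ring to a silyl group. C5 is the benzylic carbon: it bears F3 and the aryl ring, and it is a stereocentre as drawn. C8 is the methylene carbon next to it, and Si2, the silicon of the silyl group, hangs on C8. Fluorine and silicon therefore sit on neighbouring carbons, one on each end of the C8-C5 link. The molecule holds two fluorines: F3 on the chain, and an unlabelled one on the ring, meta to the chain. The product side has two molecules. The first, `[CH2:8]=[CH:5]c1cccc(F)c1`, is a styrene with C5 as the inner alkene carbon, attached directly to the ring, and C8 as the terminal methylene. The second, `[F:3][SiH3:2]`, is fluorosilane, built from Si2 and F3. One bond is new on the product side, Si2-F3. Two bonds are gone, Si2-C8 and C5-F3. Silicon's one partner other than hydrogen is C8 on the left and F3 on the right. C8-C5 is drawn single on the left and rises to a double bond on the right, and the stereocentre at C5 is gone. For both reaction energies the reactant side's energy is taken off the product side's: a difference between the separate, relaxed molecules of the two sides; everything here is at B3LYP-D3(BJ)/def2-SVP in the gas phase, the geometries and harmonic frequencies too; in this class one molecule becomes two. This step's reaction energy is -9.7 kcal/mol in electronic energy and -11.8 kcal/mol with zero-point energy: a correction of -2.1 kcal/mol. Every vibration keeps some energy even at absolute zero, its zero-point energy; one molecule ends as two, so some vibrations have turned into free motion, and the product side holds less zero-point energy. Leaving the class aside and counting all 8,144 computed steps in which one molecule becomes two, none larger than 24 non-hydrogen atoms, the median of the corrections is -3.8 kcal/mol and four in five fall between -5.0 kcal/mol and -2.4 kcal/mol; for any such step of a class not counted here: take 3.8 kcal/mol off its electronic reaction energy; margin 1.4 kcal/mol. -2.2 kcal/mol is the median correction of 158 counted steps of this one class; four in five of them lie from -3.1 kcal/mol to -1.8 kcal/mol; this step lies inside that range. On a further step of the class the estimate of the reaction energy with zero-point energy is its electronic reaction energy less 2.2 kcal/mol, give or take 0.9 kcal/mol, that range's farthest reach from its median; such a margin covers the correction alone and says nothing of how accurate either reaction energy is. For this step the coarser estimate is -13.5 kcal/mol, the computed value -11.8 kcal/mol: 1.7 kcal/mol away, outside the coarser rule's margin of 1.4 kcal/mol. The class's rule on this step: -9.7 kcal/mol less 2.2 kcal/mol gives -11.9 kcal/mol, 0.1 kcal/mol from the computed -11.8 kcal/mol, inside the class's margin of 0.9 kcal/mol; on this step the class's rule is the closer of the two.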